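`COC(=O)[C@@:5]12C[C@](C)(OC)[C@@H:7]([CH:1]=[N:8]1)[N:6]=[N:2]2`

C5-N2 and N6-C7: those are the two bonds to keep your eye on as you read this reaction, `COC(=O)[C@@:5]12C[C@](C)(OC)[C@@H:7]([CH:1]=[N:8]1)[N:6]=[N:2]2>>COC(=O)[C:5]1=[N:8][CH:1]=[CH:7][C@@](C)(OC)C1.[N:6]#[N:2]`. The step drawn here, read from left to right, is a retro-Diels-Alder loss of dinitrogen from the bridged adduct of an azine and an alkene or allene. What are you looking at on the left? A bicyclic molecule with two bridgehead carbons, C5 and C7, joined by three bridges of two atoms each. One bridge is N2 and N6, linked by a double bond, with N2 on C5 and N6 on C7. The second is N8 and C1, also linked by a double bond, with N8 on C5 and C1 on C7. The third is a methylene group on C5 and a quaternary carbon on C7. What sits at the reacting atoms? C5 carries the methyl ester group, C7 and C1 carry one hydrogen each, and the quaternary carbon beside C7 carries a methyl and a methoxy group. Which bonds go? C5-N2 breaks and N6-C7 breaks, and N2 and N6 leave as dinitrogen, their two atoms now joined by a triple bond. Is a new connection made? None: every pair of atoms bonded in the products is already bonded on the left. What is left behind? A six-membered ring with one nitrogen: C5-N8 rises to a double bond at the carbon with the ester group, C7-C1 rises to a double bond, and C1-N8 drops to a single bond. B3LYP-D3(BJ)/def2-SVP, gas phase, for energies, geometries and harmonic frequencies alike; in this class one molecule passes through the saddle point, and both barriers count from the reactant at its lowest located minimum. Vibrations keep half a quantum each even at absolute zero: the zero-point energy; its change on the way to the saddle point goes into the barrier. This step's correction, -1.7 kcal/mol, is the barrier with zero-point energy, 4.3 kcal/mol, less the electronic barrier, 6.0 kcal/mol. Counted over 562 of the class's steps, the correction has a median of -1.9 kcal/mol; the middle four fifths reach from -2.0 kcal/mol to -1.7 kcal/mol; the step told here lies at the upper end of that range. Expect a further step's barrier with zero-point energy to be its electronic barrier less 1.9 kcal/mol, with a margin of 0.2 kcal/mol, as in at least four of five counted steps of the class. Tried on this step: 6.0 kcal/mol with 1.9 kcal/mol taken off comes to 4.1 kcal/mol; the calculation gives 4.3 kcal/mol: 0.2 kcal/mol off, inside the margin.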